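Three bonds have to be made or broken in `C[C:9]1=[CH:2][CH2:1][C:3](c2cc(F)cc(F)c2)=[CH:10][CH2:4]1>>C[c:9]1[cH:2][cH:1][c:3](-c2cc(F)cc(F)c2)[cH:10][cH:4]1.[H][H]`: H1-H4 forms, and H1-C1 and C4-H4 break. As drawn, from left to right, this step is a loss of dihydrogen from a cyclohexa-1,4-diene to an arene. The reactant `C[C:9]1=[CH:2][CH2:1][C:3](c2cc(F)cc(F)c2)=[CH:10][CH2:4]1` is a six-membered carbocycle whose ring runs C1, C2, C9, C4, C10, C3 and back to C1. Drawn double in it are C2-C9 and C10-C3. C1 and C4 are the two methylene carbons; they stand opposite each other in the ring, and each is joined to one carbon of each double bond. H1 sits on C1 and H4 on C4, and each of these carbons carries a second, unnamed hydrogen. The substituents stand on the double-bond carbons. C9 carries a methyl group, and C3 carries a difluorophenyl group with its two fluorine atoms meta to the point of attachment. C2 and C10 each bear one hydrogen. One neighbour of C1 is the aryl-bearing C3, and one neighbour of C4 is the methyl-bearing C9. The new bond H1-H4 joins two hydrogens from carbons that have no bond between them. New in the product `C[c:9]1[cH:2][cH:1][c:3](-c2cc(F)cc(F)c2)[cH:10][cH:4]1` is the benzene ring, in which C1 and C4 each bear a single hydrogen, and `[H][H]` stands beside it as a molecule of its own. C1-C2, C1-C3, C9-C4 and C4-C10, drawn single in the diene, gain double-bond character in that ring. On geometries from B3LYP-D3(BJ)/def2-SVP throughout: electronic energies in the gas phase, with barriers from the reactant at its lowest located minimum. This step's barrier is 46.5 kcal/mol at B3LYP-D3(BJ)/def2-SVP and 46.8 kcal/mol at B3LYP-D3(BJ)/def2-TZVP: it moves by +0.3 kcal/mol. Over 100 steps of the class, computed alike, that change has a median of +0.4 kcal/mol; its middle eight tenths run from +0.2 kcal/mol to +0.6 kcal/mol: this step lies inside that span. For a next step of this class computed alike, add the class's median to its barrier at B3LYP-D3(BJ)/def2-SVP and allow 0.2 kcal/mol either way for the barrier at B3LYP-D3(BJ)/def2-TZVP: of the steps counted, eight of ten or more bear that out. Taken as it is, this step's barrier at B3LYP-D3(BJ)/def2-SVP misses the one at B3LYP-D3(BJ)/def2-TZVP by 0.3 kcal/mol; with the median added the sum reads 46.9 kcal/mol and misses by 0.1 kcal/mol: within the allowance. This step is one of the 100 steps counted.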